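What does the transition state of this step look like, and how much does it cost: `O=C1CC[N+:4](=[CH2:3])[N-:1]1.FC(F)C[C:7]#[CH:5]>>O=C1CC[N:4]2[CH2:3][CH:5]=[C:7](CC(F)F)[N:1]12`?

The forecaster pictured a single event in which both new bonds would close at once. As drawn, from left to right, this step is a 1,3-dipolar cycloaddition of an azomethine imine to an alkyne. Partner A is `[CH2:3]=[N+:4]1CCC(=O)[N-:1]1`, which bears N1, C3 and N4, and partner B is `[CH:5]#[C:7]CC(F)F`, which bears C5 and C7.

Let us read the drawings slowly. In partner A the methylene carbon C3 is doubly bonded to the positively charged N4, and N1 carries the negative charge next to the ring carbonyl group. Partner B has the terminal carbon C5, and its inner carbon C7 bears the difluoroethyl group. On the product side, C3-C5 and N1-C7 are new bonds, and the atoms N1, N4, C3, C5 and C7 make up a second ring. C3-N4 drops to a single bond, and the triple bond C5-C7 ends as a double bond.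

The forecaster reasoned that C3 would be the electrophilic end of the dipole. It reasoned that the terminal carbon C5 would be the end most easily approached. That should make C3-C5 the shorter of the two forming bonds at the saddle point. The forecaster assumed that the carbonyl group would weaken the donor character of N1, so N1-C7 should stay noticeably longer. The forecaster judged that turning a triple bond and a dipole into two sigma bonds should be strongly exothermic. The forecaster concluded that such a step should have an early transition state with long forming bonds. The forecaster also expected the unsubstituted methylene end to make this a reactive dipole. From all this it guessed a figure for the barrier and one for each forming bond.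

Now we can turn to the calculation. Throughout, the level is ωB97M-V/def2-TZVP//B3LYP-D3(BJ)/def2-SVP in the gas phase, the energies are given in electronic energy and a barrier is counted from the separated molecules, unless something else is named. The saddle point has a single imaginary frequency of 396i cm-1, and the path runs in one stage. Across the whole step we find a reaction energy that comes to -61.4 kcal/mol in electronic energy between the separate, relaxed molecules of the two sides at ωB97M-V/def2-TZVP//B3LYP-D3(BJ)/def2-SVP in the gas phase. The calculation gives this step a 6.9 kcal/mol barrier in electronic energy above the separated molecules at ωB97M-V/def2-TZVP//B3LYP-D3(BJ)/def2-SVP in the gas phase. The blind forecast of 15.0 kcal/mol for the barrier in electronic energy above the separated molecules at ωB97M-V/def2-TZVP//B3LYP-D3(BJ)/def2-SVP in the gas phase lies 8.1 kcal/mol over the calculated value.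

Next, look at the geometry of the saddle point. The optimised structure has C3-C5 measuring 2.13 Å at the transition state. The forecast of 2.20 Å for C3-C5 is 0.07 Å longer than the calculated value and counts as a hit. On the nitrogen side there is N1-C7 measuring 2.39 Å. The forecast of 2.50 Å for N1-C7 is 0.11 Å longer than the calculated value and counts as a hit. For scale, the finished ring has C3-C5 measuring 1.51 Å at the product end of the path and N1-C7 measuring 1.40 Å.

Reaching that geometry has a price: the electronic distortion energy of partner A at B3LYP-D3(BJ)/def2-SVP in the gas phase, 12.2 kcal/mol, and that of partner B, 11.5 kcal/mol, are about the same. Against that price stands an electronic interaction energy of -22.6 kcal/mol between the two distorted partners at the transition state at B3LYP-D3(BJ)/def2-SVP in the gas phase. On the orbital side, the gap from the HOMO of partner B to the LUMO of partner A at B3LYP-D3(BJ)/def2-SVP, 6.0 eV, is smaller than the gap from the HOMO of partner A to the LUMO of partner B at B3LYP-D3(BJ)/def2-SVP, 6.8 eV.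

One question remains, and bond orders can answer it. The charges are IAO charges and the bond orders are of Wiberg's kind, in the IAO basis, at B3LYP-D3(BJ)/def2-SVP. The forming bonds appear as C3-C5 with a bond order of 0.37 at the transition state and N1-C7 with a bond order of 0.21. Beside them stand C3-N4 with a bond order of 1.39 and C5-C7 with a bond order of 2.51. C3-C5 has made 36% of its change in bond order, and N1-C7 has made 20% of its change in bond order. On average the two forming bonds stand at 28% of their change in bond order. How far along the path, then, is the saddle point? The blind forecast that the transition state would be early holds: the saddle point is early.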